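The bonds to be made in `COC(=O)[C:1](C)=[N+:3]=[N-:9].CC/[CH:6]=[N:4]/C>>CC[C@H:6]1[C@@:1](C)(C(=O)OC)[N:3]=[N:9][N:4]1C` are C1-C6 and N9-N4. Two drawn double bonds change as well: C1-N3 drops to a single bond, and C6-N4 drops to a single bond. As drawn, from left to right, this step is a 1,3-dipolar cycloaddition of a diazo compound to an imine.

In the diazo compound `COC(=O)[C:1](C)=[N+:3]=[N-:9]`, C1 carries a methyl group and the ester group, N3 bears the formal positive charge and N9 the formal negative charge. In the imine `CC/[CH:6]=[N:4]/C`, C6 carries an ethyl group and a hydrogen, and N4 carries a methyl group. The three atoms C1, N3 and N9 come from one molecule, and the two atoms C6 and N4 from the other. Joining the ends of these two chains closes a ring of five atoms. The product drawn is `CC[C@@H:6]1[N:4](C)[N:9]=[N:3][C@:1]1(C)C(=O)OC`, and its ring holds a double bond between N3 and N9.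

The saddle point and the minima on both sides were optimised at B3LYP-D3(BJ)/def2-SVP, and every other level here is a single point on those structures. At the saddle point the reacting atoms form a ring of five atoms, and the carbonyl group on C1 is s-trans, with its oxygen on the side of its bond to C1 away from the double bond C1-N3. How high is the barrier to this step, and how far does its number differ from one level to another? And what of the energy between the two ends of the step?

Energies are given in electronic energy at B3LYP-D3(BJ)/def2-SVP in the gas phase and a barrier is counted from the separated molecules, unless something else is named. On that footing the step has a barrier of 20.0 kcal/mol in electronic energy above the separated molecules at B3LYP-D3(BJ)/def2-SVP in the gas phase. The first single point gives a barrier of 22.8 kcal/mol in electronic energy above the separated molecules at M06-2X/6-311+G(d,p)//B3LYP-D3(BJ)/def2-SVP in the gas phase. The next one brings a barrier of 22.9 kcal/mol in electronic energy above the separated molecules at ωB97M-V/def2-TZVP//B3LYP-D3(BJ)/def2-SVP in the gas phase. The last of the three yields a barrier of 22.4 kcal/mol in electronic energy above the separated molecules at ωB97X-D/def2-SVP//B3LYP-D3(BJ)/def2-SVP in the gas phase.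

Now the two ends of the step, taken in the same order of levels. The optimised structures start with a reaction energy of -18.7 kcal/mol in electronic energy between the separate, relaxed molecules of the two sides at B3LYP-D3(BJ)/def2-SVP in the gas phase. The first single point supplies a reaction energy of -21.1 kcal/mol in electronic energy between the separate, relaxed molecules of the two sides at M06-2X/6-311+G(d,p)//B3LYP-D3(BJ)/def2-SVP in the gas phase. The second has a reaction energy of -22.3 kcal/mol in electronic energy between the separate, relaxed molecules of the two sides at ωB97M-V/def2-TZVP//B3LYP-D3(BJ)/def2-SVP in the gas phase. The third carries a reaction energy of -26.3 kcal/mol in electronic energy between the separate, relaxed molecules of the two sides at ωB97X-D/def2-SVP//B3LYP-D3(BJ)/def2-SVP in the gas phase.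

What remains is the distance of each barrier from the one at the level of the geometry, again in the same order. For the first pair, from B3LYP-D3(BJ)/def2-SVP to M06-2X/6-311+G(d,p)//B3LYP-D3(BJ)/def2-SVP the barrier, counted from the separated molecules, rises by 2.8 kcal/mol; both barriers are in electronic energy in the gas phase. For the second pair, from B3LYP-D3(BJ)/def2-SVP to ωB97M-V/def2-TZVP//B3LYP-D3(BJ)/def2-SVP the barrier, counted from the separated molecules, rises by 2.9 kcal/mol; both barriers are in electronic energy in the gas phase. For the third pair, from B3LYP-D3(BJ)/def2-SVP to ωB97X-D/def2-SVP//B3LYP-D3(BJ)/def2-SVP the barrier, counted from the separated molecules, rises by 2.4 kcal/mol; both barriers are in electronic energy in the gas phase.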